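Start with the groups on the reacting atoms, and read them off the reaction as drawn: `C[C:4](C)([C:8]#[CH:3])[O:9][S@@:6](=O)Cc1ccccc1>>C[C:4](C)=[C:8]=[CH:3][S:6](=O)(Cc1ccccc1)=[O:9]`. As drawn, from left to right, this step is a [2,3] rearrangement of a propargyl sulfinate to an allenyl sulfone. What sits on C4? It is a tertiary carbon with two methyl groups, the alkyne carbon C8 and the oxygen O9. C8 is triply bonded to C3, the end of the alkyne, and C3 bears one hydrogen. And what lies beyond O9? You reach S6, a stereocentre as drawn, which carries a second oxygen, doubly bonded, and a benzyl group through its methylene carbon. Notice that S6 and C3 are apart in the reactant: the chain between them runs through O9, C4 and C8. Which bonds must change? C4-O9 breaks, and C3-S6 forms. At the saddle point the reacting atoms form a ring of five atoms: C3, C8, C4, O9 and S6. What is new in the product? C3-C8 drops to a double bond and C8-C4 rises to a double bond. C8 now stands between two double bonds as the middle carbon of an allene, with C4 bearing the two methyl groups and C3 bearing the hydrogen and the sulfur. O9-S6 rises to a double bond. S6 now bears two doubly bonded oxygens, the benzyl group and C3, and that is the sulfone. Counted from the reactant at its lowest located minimum: electronic energies, gas phase, geometries from B3LYP-D3(BJ)/def2-SVP throughout. -1.7 kcal/mol: by so much this step's barrier moves from M06-2X/def2-TZVP, 32.5 kcal/mol, to ωB97M-V/def2-TZVP, 30.8 kcal/mol. In its class 85 steps are computed alike, median move -2.7 kcal/mol; eight of ten of those steps lie between -3.8 kcal/mol and -1.9 kcal/mol: this step lies over the upper end of that span. For a next step of this class computed alike, add the class's median to its barrier at M06-2X/def2-TZVP and allow 1.1 kcal/mol either way for the barrier at ωB97M-V/def2-TZVP: eight of ten or more of the counted steps lay inside. The bare distance between this step's two barriers is 1.7 kcal/mol; with the median added the sum reads 29.8 kcal/mol and misses by 1.0 kcal/mol: within the allowance; that allowance is the span's longer side from the median: a step can lie beyond the end nearer the median and within the allowance. This step is not among the 85 steps counted.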